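The question: for the step `COC(=O)[c:5]1c(=O)o[cH:9][cH:4][cH:6]1.CO[CH:3]=[CH2:1]>>COC(=O)[C@@:5]12C(=O)O[C@@H:9]([CH:4]=[CH:6]1)[C@H:3](OC)[CH2:1]2`, how high is the barrier and what does the transition state look like?

The forecaster thought at once that an electron-poor ring would be meeting an electron-rich alkene. It reasoned, mistakenly, that the ester group on C5 should make C5 the most electron-deficient end of the diene, when an acceptor there makes the far end, C9, the electrophilic one. It expected the methoxy group to put the largest donor coefficient on C1, so, on its mistaken view of C5, the strongest frontier interaction should pair C1 with C5. The forecaster reasoned that C9 and C3 already carried donor substituents, and that C9-C3 should stay long at the transition state while C5-C1 should be short. The forecaster pictured a concerted but strongly asynchronous transition state. It reasoned that the supposedly favourable pairing should keep the barrier down, even though the ring would have to distort. With one bond partly formed and the other barely begun, the transition state should sit early on the path.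

As drawn, from left to right, this step is a Diels-Alder reaction of a 2-pyrone with an alkene.

To fix the names, partner A is `COC(=O)[c:5]1[cH:6][cH:4][cH:9]oc1=O`, which bears C4, C5, C6 and C9, and partner B is `[CH2:1]=[CH:3]OC`, which bears C1 and C3. As drawn, C5 bears the ester group, C9 is bonded to the ring oxygen and C3 bears the methoxy group. The six-membered ring of partner A is attacked at C5 and C9: C5-C1 and C9-C3 form, C6-C4 rises to a double bond, and C5-C6, C4-C9 and C1-C3 drop to single bonds. In the product, C5 and C9 are joined by three bridges: the lactone carbonyl carbon with the ring oxygen, C6 with C4, and C1 with C3.

What does the saddle point look like? The calculation locates it with a single imaginary frequency of 549i cm-1. Its geometry has C5-C1 measuring 2.16 Å at the transition state, and the forecast of 2.12 Å for C5-C1 came out 0.04 Å too short, which counts as a hit. Across the ring the structure has C9-C3 measuring 2.11 Å; the forecast of 2.75 Å for C9-C3 came out 0.64 Å too long. The motion over the saddle point divides as follows: C5-C1 makes up 40% of the stretching of the two forming bonds in the imaginary mode, and C9-C3 makes up 60% of the stretching of the two forming bonds in the imaginary mode. On the course of the step, along the path the bonds change in one stage.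

How far have the two new bonds come? By bond order is meant the Wiberg bond order in the IAO basis, by charge the IAO charge, at B3LYP-D3(BJ)/def2-SVP. The optimised structure has a bond order of 0.42 for C5-C1 at the transition state and a bond order of 0.43 for C9-C3. In the ring of partner A it has a bond order of 1.56 for C6-C4, a bond order of 1.26 for C5-C6 and a bond order of 1.30 for C4-C9. The two alkene carbons keep a bond order of 1.36 for C1-C3. Measured against the whole change, C5-C1 stands at 44% of its change in bond order, and C9-C3 stands at 45% of its change in bond order. The computed structure carries a synchronicity of 1.00 at the transition state. At the transition state, C9-C3 and C5-C1 are about equally far along. The saddle point is thus more synchronous than the strongly asynchronous one that the forecaster pictured. On average the two forming bonds stand at 45% of their change in bond order at the transition state. The blind forecast that the transition state would be early does not hold: the saddle point is central.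

The frontier orbitals come next: the gap from the HOMO of partner A to the LUMO of partner B at B3LYP-D3(BJ)/def2-SVP, 7.8 eV, is larger than the gap from the HOMO of partner B to the LUMO of partner A at B3LYP-D3(BJ)/def2-SVP, 3.9 eV. On the flow of charge between the two molecules, partner A has taken up 0.12 e of charge at the transition state, and partner B has given up 0.12 e of charge at the transition state.

Energies remain, and the level is ωB97M-V/def2-TZVP//B3LYP-D3(BJ)/def2-SVP in the gas phase and the energies are given in enthalpy, unless something else is named; a barrier is counted from the complex of the two partners. What does it cost to bring the two molecules into their shapes at the saddle point? The electronic distortion energy of partner B at B3LYP-D3(BJ)/def2-SVP in the gas phase, 13.9 kcal/mol, is smaller than that of partner A, 28.0 kcal/mol. Set against this stands an electronic interaction energy of -22.4 kcal/mol between the two distorted partners at the transition state at B3LYP-D3(BJ)/def2-SVP in the gas phase. Across the whole step, the calculation has a -17.6 kcal/mol reaction energy in enthalpy between the minima at the two ends of the path at ωB97M-V/def2-TZVP//B3LYP-D3(BJ)/def2-SVP in the gas phase.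

How high, then, is the barrier itself? With the saddle point and the minima on both sides kept as optimised at B3LYP-D3(BJ)/def2-SVP, the barrier in enthalpy above the complex of the two partners in the gas phase comes to 26.8 kcal/mol at B3LYP-D3(BJ)/def2-SVP, 29.6 kcal/mol at B3LYP-D3(BJ)/def2-TZVP, 25.1 kcal/mol at PBE0-D3(BJ)/def2-TZVP, 31.8 kcal/mol at ωB97X-D/def2-TZVP and 29.3 kcal/mol at ωB97M-V/def2-TZVP. The blind forecast of 18.0 kcal/mol for the barrier in enthalpy above the complex of the two partners at ωB97M-V/def2-TZVP//B3LYP-D3(BJ)/def2-SVP in the gas phase came out 11.3 kcal/mol too low.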